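A: Take the bonds to make and break in `C/[CH:4]=[CH:8]/[CH-:6][N+:1]#[C:9]c1ccoc1>>C[C@H:4]1[CH:8]=[CH:6][N:1]=[C:9]1c1ccoc1`: C9-C4 forms, C8-C4 drops to a single bond, N1-C9 drops to a double bond, C6-C8 rises to a double bond, and no bond breaks. As drawn, from left to right, this step is a 1,5-electrocyclisation of a C-vinyl nitrile ylide.

B: How high is the barrier of that step, and what does "the barrier" mean for it? Which kind of energy, which zero, which method? Does the number move when one of these changes?

A: Here the level is ωB97M-V/def2-TZVP//B3LYP-D3(BJ)/def2-SVP in the gas phase, energies are told in electronic energy and a barrier is measured from the minimum at the reactant end of the path, save where something else is named. On that footing, the climb to the saddle point comes out as an 8.9 kcal/mol barrier above the minimum at the reactant end of the path, in electronic energy at ωB97M-V/def2-TZVP//B3LYP-D3(BJ)/def2-SVP in the gas phase.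

B: Now add the zero-point energy. What comes out for the same saddle point?

A: The saddle point then has an 8.7 kcal/mol barrier above the minimum at the reactant end of the path, in electronic energy with zero-point energy at ωB97M-V/def2-TZVP//B3LYP-D3(BJ)/def2-SVP in the gas phase. At B3LYP-D3(BJ)/def2-SVP in the gas phase, electronic energy with zero-point energy in place of electronic energy moves the barrier, counted from the minimum at the reactant end of the path, by 0.2 kcal/mol: the two values count as about the same.

B: And the enthalpy?

A: The calculation places the saddle point at an 8.0 kcal/mol barrier above the minimum at the reactant end of the path, in enthalpy at ωB97M-V/def2-TZVP//B3LYP-D3(BJ)/def2-SVP in the gas phase. At B3LYP-D3(BJ)/def2-SVP in the gas phase, enthalpy in place of electronic energy moves the barrier, counted from the minimum at the reactant end of the path, by 0.9 kcal/mol: the two values count as about the same.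

B: Next comes free energy, with each mode treated as harmonic. What does the step show there?

A: For the gas-type standard state, the step has a 10.0 kcal/mol barrier above the minimum at the reactant end of the path, in free energy (harmonic, 1 atm) at ωB97M-V/def2-TZVP//B3LYP-D3(BJ)/def2-SVP in the gas phase. Its counterpart for the other standard state is a 10.0 kcal/mol barrier above the minimum at the reactant end of the path, in free energy (harmonic, 1 M) at ωB97M-V/def2-TZVP//B3LYP-D3(BJ)/def2-SVP in the gas phase.

B: Remind me what that second standard state stands for.

A: The standard state of a free energy for a dissolved species is the reference concentration at which that free energy is quoted.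

B: And with the low modes handled after Grimme?

A: That treatment brings a 9.6 kcal/mol barrier above the minimum at the reactant end of the path, in free energy (low modes after Grimme, 1 atm) at ωB97M-V/def2-TZVP//B3LYP-D3(BJ)/def2-SVP in the gas phase. With the concentration-based standard state, the step shows a 9.6 kcal/mol barrier above the minimum at the reactant end of the path, in free energy (low modes after Grimme, 1 M) at ωB97M-V/def2-TZVP//B3LYP-D3(BJ)/def2-SVP in the gas phase. At B3LYP-D3(BJ)/def2-SVP in the gas phase, free energy (low modes after Grimme, 1 atm) in place of electronic energy moves the barrier, counted from the minimum at the reactant end of the path, by 0.7 kcal/mol: the two values count as about the same. In the same way, at B3LYP-D3(BJ)/def2-SVP in the gas phase, free energy (low modes after Grimme, 1 M) in place of electronic energy moves the barrier, counted from the minimum at the reactant end of the path, by 0.7 kcal/mol: the two values count as about the same.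

B: Keep the geometries and change the method. What does each method give?

A: With the saddle point and the minima on both sides kept as optimised at B3LYP-D3(BJ)/def2-SVP, the barrier in electronic energy above the minimum at the reactant end of the path in the gas phase comes to 11.8 kcal/mol at B3LYP-D3(BJ)/def2-SVP, 12.0 kcal/mol at B3LYP/6-31G(d), 10.1 kcal/mol at B3LYP-D3(BJ)/6-31G(d), 11.0 kcal/mol at PBE0-D3(BJ)/def2-SVP and 8.9 kcal/mol at ωB97M-V/def2-TZVP.

B: Set three of those against the level of the geometries, one at a time.

A: For the first of the three, from B3LYP-D3(BJ)/def2-SVP to B3LYP/6-31G(d)//B3LYP-D3(BJ)/def2-SVP the barrier, counted from the minimum at the reactant end of the path, moves by 0.2 kcal/mol: the two values count as about the same; both barriers are in electronic energy in the gas phase. For the second, from B3LYP-D3(BJ)/def2-SVP to B3LYP-D3(BJ)/6-31G(d)//B3LYP-D3(BJ)/def2-SVP the barrier, counted from the minimum at the reactant end of the path, falls by 1.7 kcal/mol; both barriers are in electronic energy in the gas phase. For the third, from B3LYP-D3(BJ)/def2-SVP to PBE0-D3(BJ)/def2-SVP//B3LYP-D3(BJ)/def2-SVP the barrier, counted from the minimum at the reactant end of the path, moves by 0.8 kcal/mol: the two values count as about the same; both barriers are in electronic energy in the gas phase.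

B: Where does the step lead?

A: The ring closure has a -38.9 kcal/mol reaction energy between the minima at the two ends of the path, in electronic energy at B3LYP-D3(BJ)/def2-SVP in the gas phase. The same closure has a -47.9 kcal/mol reaction energy between the minima at the two ends of the path, in electronic energy at ωB97M-V/def2-TZVP//B3LYP-D3(BJ)/def2-SVP in the gas phase.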